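`CC[C@@:6]1(c2ccc(Br)cc2)[CH2:7][C:2](=O)[O:8]1`

C6 carries an ethyl group and a bromophenyl ring, and it is bonded to O8 and to the methylene carbon C7. Next to C7 stands C2, a carbonyl carbon that is also bonded to O8. The lactone ring of the reactant is four-membered. The reaction as drawn is `CC[C@@:6]1(c2ccc(Br)cc2)[CH2:7][C:2](=O)[O:8]1>>CC[C:6](c1ccc(Br)cc1)=[CH2:7].O=[C:2]=[O:8]`. The step drawn here, read from left to right, is a loss of carbon dioxide from a beta-lactone ([2+2] cycloreversion to an alkene). The drawing fixes this much: C7-C2 and C6-O8 break, while C7-C6 and O8-C2 each rise to a double bond. The ethyl group and the bromophenyl ring stay on C6, and C2 leaves with both its oxygens.

What should one suspect from the structures alone? The forecaster reasoned that stretching C6-O8 first would place positive character on C6. It reasoned that the aryl ring would delocalize that charge and the ethyl group would support it. It argued that the departing oxygen would share its charge with the other oxygen of the ester group. The forecaster argued that breaking C7-C2 first would put charge on an unstabilized primary methylene carbon. It expected a single transition state with no intermediate, and it expected C6-O8 to lead C7-C2. The forecaster thought that forming carbon dioxide and the benzylic stabilization at C6 would lower the barrier. It reasoned that a bond to oxygen would still have to be largely broken before the second bond would yield. It also thought that the orbital arrangement in a four-membered ring would be unfavorable for a synchronous process. It judged that the transition state would be central, with C6-O8 well stretched and C7-C2 only beginning to lengthen.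

Now for the calculation. For its numbers, the level is B3LYP-D3(BJ)/def2-SVP in the gas phase and the energies are given in electronic energy, unless something else is named; a barrier is counted from the minimum at the reactant end of the path. The charges are IAO charges and the bond orders are of Wiberg's kind, in the IAO basis.

How long are C7-C2 and C6-O8 at the first point worth checking? 24% into the stretch of the path in which the bonds change, the electronic energy at B3LYP-D3(BJ)/def2-SVP in the gas phase stands at 18.0 kcal/mol above the minimum at the reactant end of the path; C7-C2 is 1.53 Å long (bond order 0.91), C6-O8 is 1.95 Å long (0.56).

Where does the transition state lie? The transition state comes at 55% of the stretch of the path in which the bonds change. On its position, the blind forecast that the transition state would be central holds: judged by how far the bond changes have come, the transition state is central.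

What do C7-C2 and C6-O8 measure there? 55% into the stretch of the path in which the bonds change, the electronic energy at B3LYP-D3(BJ)/def2-SVP in the gas phase stands at 27.9 kcal/mol above the minimum at the reactant end of the path; C7-C2 is 1.70 Å long (bond order 0.67), C6-O8 is 2.29 Å long (0.13).

How high is that transition state, then? The climb comes out as a 27.9 kcal/mol barrier in electronic energy above the minimum at the reactant end of the path at B3LYP-D3(BJ)/def2-SVP in the gas phase. Beside it stands a 35.4 kcal/mol barrier in electronic energy above the minimum at the reactant end of the path at ωB97M-V/def2-TZVP//B3LYP-D3(BJ)/def2-SVP in the gas phase. The blind forecast of 33.0 kcal/mol for the barrier in electronic energy above the minimum at the reactant end of the path at B3LYP-D3(BJ)/def2-SVP in the gas phase lies 5.1 kcal/mol over the calculated value.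

Which bond moves ahead, C6-O8 or C7-C2? At the transition state, C7-C2 is less advanced than C6-O8. The two bonds can be timed: C6-O8 reaches half of its change at 36% of the stretch of the path in which the bonds change, and C7-C2 reaches half of its change at 65% of that stretch. As for the sequence, the blind forecast that C6-O8 would change before C7-C2 along the path holds: along the path C7-C2 lags behind C6-O8.

How many stages does the path have? The forecast that the path would run in one stage holds: along the path the bonds change in one stage.

What remains of C7-C2 and C6-O8 at the last point to check? 99% into the stretch of the path in which the bonds change, the electronic energy at B3LYP-D3(BJ)/def2-SVP in the gas phase stands at 2.4 kcal/mol above the minimum at the reactant end of the path; C7-C2 is 2.27 Å long (bond order 0.09), C6-O8 is 2.52 Å long (0.01). The point at 99% of that stretch is not the path's end: its energy stands 19.3 kcal/mol above the minimum at the product end of the path. The calculation gives a -16.9 kcal/mol reaction energy in electronic energy between the minima at the two ends of the path at B3LYP-D3(BJ)/def2-SVP in the gas phase.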